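The diene `C[C:2]([CH:9]=[CH2:5])=[CH2:8]` and the nitroalkene `O=[N+]([O-])[CH:1]=[CH2:7]` can join in four ways. In each, two new carbon-carbon bonds tie the methylene ends of the diene, C5 and C8, to the two alkene carbons, C1 and C7, and a cyclohexene ring results. C1 carries the nitro group; C7 is the methylene end. C8 is attached to C2, the carbon that bears the methyl group; C5 is attached to C9.

The fork has two branches, each split again. In the para pairing, C5-C1 forms and C8-C7 forms, giving `C[C:2]1=[CH:9][CH2:5][C@H:1]([N+](=O)[O-])[CH2:7][CH2:8]1`. In the meta pairing the alkene is turned round: C5-C7 forms and C8-C1 forms, giving `C[C:2]1=[CH:9][CH2:5][CH2:7][C@@H:1]([N+](=O)[O-])[CH2:8]1`. In both pairings C9-C2 rises to a double bond, while C5-C9 and C2-C8 each drop to a single bond, as does the bond between C1 and C7. Each pairing has an exo and an endo approach, and in every case the reacting atoms form a ring of six atoms at the transition state.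

What is open? Do the two new bonds close evenly, or does one run in front? Which end of the alkene is engaged more closely? How high is each barrier, and does pairing or approach separate the four?

Take the exo para path to begin with. Its optimised saddle point has C5-C1 at 2.48 Å and C8-C7 at 2.08 Å at the transition state of the exo para path. To speak of progress a measure is needed: the bond orders are of Wiberg's kind, in the IAO basis, at B3LYP-D3(BJ)/def2-SVP. By that measure, at the transition state of the exo para path, C8-C7 is further along than C5-C1, and the two forming bonds have made 34% of their change in bond order on average at the transition state of the exo para path. The unevenness is expressed as a synchronicity of 0.71 at the transition state of the exo para path.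

Does the endo approach change this geometry? In the endo para structure, C8-C7 at the transition state of the endo para path, 2.10 Å, is shorter than C5-C1, 2.49 Å. Again at the transition state of the endo para path, C8-C7 is further along than C5-C1, with a synchronicity of 0.68 at the transition state of the endo para path.

What happens once the alkene is turned round? For the exo meta path, C8-C1 at the transition state of the exo meta path, 2.44 Å, is longer than C5-C7, 2.11 Å. Here the two forming bonds have made 34% of their change in bond order on average at the transition state of the exo meta path, and the calculation assigns a synchronicity of 0.76 at the transition state of the exo meta path.

The endo meta path is the remaining one. There, C5-C7 at the transition state of the endo meta path, 2.12 Å, is shorter than C8-C1, 2.44 Å, and at the transition state of the endo meta path, C8-C1 is less advanced than C5-C7. This saddle point comes with a synchronicity of 0.72 at the transition state of the endo meta path.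

Where along the way do these saddle points lie? On that question, the transition state is early in all four paths.

Now the heights. A convention comes in front of them: unless something else is named, an energy here is an electronic energy at ωB97M-V/def2-TZVP on geometries from B3LYP-D3(BJ)/def2-SVP in the gas phase, and a barrier is counted from the separated molecules. The exo para path has a 15.8 kcal/mol barrier in electronic energy above the separated molecules at ωB97M-V/def2-TZVP//B3LYP-D3(BJ)/def2-SVP in the gas phase on the exo para path. What does the approach do within the para pairing? The computed answer is that from the exo para path to the endo para path the barrier in electronic energy above the separated molecules at ωB97M-V/def2-TZVP//B3LYP-D3(BJ)/def2-SVP in the gas phase goes down by 1.3 kcal/mol, from 15.8 kcal/mol to 14.5 kcal/mol.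

And within the meta pairing? In the calculation, the barrier in electronic energy above the separated molecules at ωB97M-V/def2-TZVP//B3LYP-D3(BJ)/def2-SVP in the gas phase on the endo meta path, 15.1 kcal/mol, is lower than that on the exo meta path, 16.5 kcal/mol.

How wide is the whole set? The four barriers span a range of 2.0 kcal/mol between the lowest and the highest value of the barrier in electronic energy above the separated molecules at ωB97M-V/def2-TZVP//B3LYP-D3(BJ)/def2-SVP in the gas phase in the series.

Do the products tell the paths apart? The reaction energies stand as follows, in rising order of the reaction energy in electronic energy between the separate, relaxed molecules of the two sides at ωB97M-V/def2-TZVP//B3LYP-D3(BJ)/def2-SVP in the gas phase: the exo meta path, -51.4 kcal/mol, and the endo meta path, -51.3 kcal/mol, and the endo para path, -51.3 kcal/mol, and the exo para path, -51.3 kcal/mol, about the same.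

That leaves the two endo approaches side by side. Between them, the barrier in electronic energy above the separated molecules at ωB97M-V/def2-TZVP//B3LYP-D3(BJ)/def2-SVP in the gas phase of the endo meta path and that of the endo para path lie 0.6 kcal/mol apart, which counts as about the same. As for a verdict, the endo para path and the endo meta path lie too close to name a winner.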